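Read from the structures as drawn, `C[c:3]1[cH:7][cH:1]c(=O)o[cH:9]1.O=[N+]([O-])c1ccc([C:6]#[CH:5])cc1>>C[C:3]1=[CH:7][C@H:1]2C(=O)O[C@@H:9]1[C:6](c1ccc([N+](=O)[O-])cc1)=[CH:5]2` places a methyl group on C3 of the pyrone and a para-nitrophenyl ring on C6 of the alkyne. As drawn, from left to right, this step is a Diels-Alder reaction of a 2-pyrone with an alkyne. The pyrone is a six-membered ring of five carbons and one oxygen. Going round it, C9 bears one hydrogen and is bonded to the ring oxygen; C3 stands between C9 and C7 and carries the methyl group; C7 and C1 each bear one hydrogen; and C1 is bonded to the carbonyl carbon of the ester group, which closes the ring through the ring oxygen. The atoms that receive the alkyne are C1 and C9: C1 has the carbonyl carbon as its neighbour, and C9 has the ring oxygen. The alkyne is terminal: C5 bears one hydrogen, and C6 bears the aryl ring, whose nitro group stands para to C6.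

Two bonds form, C1-C5 and C9-C6. The hydrogen-bearing end of the alkyne thus joins the ring carbon beside the carbonyl carbon, and the aryl-bearing end joins the ring carbon beside the ring oxygen. In the same step, C7-C3 rises to a double bond, C1-C7 and C3-C9 drop to single bonds, and C5-C6 drops to a double bond. What is new in `C[C:3]1=[CH:7][C@@H:1]2[CH:5]=[C:6](c3ccc([N+](=O)[O-])cc3)[C@H:9]1OC2=O` is a six-membered carbon ring of C1, C7, C3, C9, C6 and C5, bridged across C1 and C9 by the ester group; C1 and C9 are now bridgehead carbons with one hydrogen each.

Both barriers are electronic energies in the gas phase, counted from the separated molecules, on geometries from B3LYP-D3(BJ)/def2-SVP. The barrier of this step: 17.7 kcal/mol at B3LYP-D3(BJ)/def2-SVP; 20.9 kcal/mol at B3LYP-D3(BJ)/def2-TZVP; the move, +3.2 kcal/mol. The class's own record, 30 steps computed alike: a median move of +3.6 kcal/mol, eight of ten from +3.1 kcal/mol to +4.8 kcal/mol: this step lies inside that span. The barrier at B3LYP-D3(BJ)/def2-SVP with the class's median added came within 1.2 kcal/mol of the barrier at B3LYP-D3(BJ)/def2-TZVP in eight of ten or more of these steps: allow for as much on a next step of the class. This step's own sum, 21.3 kcal/mol, misses its barrier at B3LYP-D3(BJ)/def2-TZVP by 0.4 kcal/mol: within the allowance; taken as it is, the barrier at B3LYP-D3(BJ)/def2-SVP misses that at B3LYP-D3(BJ)/def2-TZVP by 3.2 kcal/mol; this step is one of the 30 steps counted.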